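Which bonds have to be made and broken in `C/[CH:2]=[CH:4]/[N-:1][N+:8]#[C:5]c1ccc(Cl)cc1>>C[C@@H:2]1[CH:4]=[N:1][N:8]=[C:5]1c1ccc(Cl)cc1`? You can read it off the drawing: one bond forms, C5-C2, and no bond breaks. Around that new bond the electrons have to reorganise. C4-C2 drops to a single bond, N1-C4 rises to a double bond, and C5-N8 goes from a triple to a double bond. What sits on the two joining carbons? C2 carries the methyl group, and C5 carries the chlorophenyl group. The product is a five-membered ring. As drawn, from left to right, this step is a 1,5-electrocyclisation of an N-vinyl nitrile imine.

Before you look at the saddle point, one note on the terms: bond orders are Wiberg bond orders in the IAO basis and charges are IAO charges, at B3LYP-D3(BJ)/def2-SVP. Now put your questions. How long is the new bond at the transition state, how far has it come, and does charge shift on the two joining carbons?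

The calculation locates a saddle point with a single imaginary frequency of 338i cm-1, and its structure has a C5-C2 distance of 2.41 Å at the transition state. Set beside that a C5-C2 distance of 1.51 Å at the product end of the path. How far along is the new bond, then? C5-C2 has covered 27% of the way to its product bond order at the transition state, which you can see in C5-C2 with a bond order of 0.32. In the same structure you find C4-C2 with a bond order of 1.52, N1-C4 with a bond order of 1.35, and C5-N8 with a bond order of 1.93. The saddle point is early, and the path runs in one stage.

And the charges? C5 holds 0.04 e on C5 at the reactant end of the path and 0.02 e on C5 at the transition state. C2 holds -0.19 e on C2 at the reactant end of the path and -0.18 e on C2 at the transition state.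

So how high is the climb? For the energies, unless the sentence names something else, read every energy as electronic energy at ωB97X-D/def2-SVP on geometries from B3LYP-D3(BJ)/def2-SVP in the gas phase and every barrier as measured from the minimum at the reactant end of the path. The calculation gives a barrier that comes to 16.5 kcal/mol above the minimum at the reactant end of the path, in electronic energy at ωB97X-D/def2-SVP//B3LYP-D3(BJ)/def2-SVP in the gas phase. And where does the step end? The ring closes with a reaction energy that comes to -44.9 kcal/mol between the minima at the two ends of the path, in electronic energy at ωB97X-D/def2-SVP//B3LYP-D3(BJ)/def2-SVP in the gas phase.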